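`N#CC[N:6]=[N+:4]=[N-:5].C[C:3]1=[CH:7]C1>>C[C@:3]12C[C@H:7]1[N:6](CC#N)[N:4]=[N:5]2`

`CC(C)[N:6]=[N+:4]=[N-:5].C[C:3]1=[CH:7]C1>>CC(C)[N:6]1[N:4]=[N:5][C@@:3]2(C)C[C@@H:7]12`

Read from left to right, both reactions drawn here are of one class: each is a 1,3-dipolar cycloaddition of an azide to an alkene.

One group separates the two reactions: the substituent on N6 of the azide, cyanomethyl in the cyanomethyl member and isopropyl in the isopropyl member. The rest of the drawing does not change. Each member starts from an organic azide, a chain of three nitrogens running N6, N4, N5, with N6 carrying the substituent and N5 at the free end. The partner in both is a cyclopropene, a three-membered carbon ring whose double bond joins C3, which bears a methyl group, and C7, which bears a hydrogen; the third ring carbon is a methylene. Two bonds form: N6-C7 and N5-C3. Nothing breaks outright as drawn. C7-C3 drops to a single bond, and N6-N4 drops to a single bond. The changed group stands directly on N6, an atom that takes on a new bond. In the cyanomethyl member a methylene links N6 to a cyano group; in the isopropyl member N6 is attached to a carbon with two methyl groups. Each product is a bicycle: a five-membered ring of N6, N4, N5, C3 and C7, with a double bond between N4 and N5, shares C7-C3 with the three-membered ring.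

Two barriers that lie 1.0 kcal/mol or less apart count as too close to call; a barrier means, for both members, the height above the separated molecules; the geometries come from B3LYP-D3(BJ)/def2-SVP for both kinds of energy, the harmonic frequencies from the same level; every barrier below is computed at B3LYP-D3(BJ)/def2-SVP in the gas phase; for the free energies every molecule counts as an ideal gas at 1 atm and 298.15 K; at the saddle point the two molecules move as one: of two molecules' translation and rotation only one molecule's is left, and the free energy counts that loss where the electronic energy does not.

The cyanomethyl member comes to a barrier of 9.2 kcal/mol in electronic energy, the isopropyl member to one of 9.9 kcal/mol: the two lie 0.7 kcal/mol apart, too close to call.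

The barriers in free energy are 22.1 kcal/mol for the cyanomethyl member and 23.5 kcal/mol for the isopropyl member, a gap of 1.4 kcal/mol with the cyanomethyl member as the lower.

Between electronic energy and free energy the two barriers move by +12.9 kcal/mol (the cyanomethyl member) and +13.6 kcal/mol (the isopropyl member); the isopropyl member's barrier less the cyanomethyl member's makes a gap of +0.7 kcal/mol before the change and of +1.4 kcal/mol after, a move of 0.7 kcal/mol.

For the 490 pairs counted in this class, which 505 reactions make up, the sizes of the moves have these medians: 13.8 kcal/mol for a barrier, 0.5 kcal/mol for a gap; for eight of ten gaps the move is 1.0 kcal/mol or less; where the gap is called in electronic energy, in 278 pairs, the order holds in free energy in 222, turns in none and is too close to call in 56; this pair is among those counted.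

With a further pair of the class in view, the gap in electronic energy carries over to free energy as it is, within 1.0 kcal/mol in eight cases of ten; a barrier by itself moves by 13.8 kcal/mol in the median, at least twice as far as a gap (0.5 kcal/mol); these numbers leave aside how near the harmonic treatment comes to the truth.

For this pair the gap's move is 0.7 kcal/mol: within the 1.0 kcal/mol of eight in ten; too close to call in electronic energy, the pair's order is called in free energy: the cyanomethyl member has the lower barrier.

How often such an estimate holds was counted on some computed cases of the class; for further cases it may hold less often.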